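Start with the two ketenes as drawn, `C[C:3](=[O:10])[C:6](=[C:4]=[O:7])c1ncco1` and `C[C:3](=[O:10])[C:6](=[C:4]=[O:7])c1ccccn1`. They share one frame: C6 is joined to the ketene carbon C4 and to the ketone carbon C3, and C3 carries a methyl group and the oxygen O10. The partner in both reactions is `[O:5]=[C:2]1CCC1`, with its carbonyl carbon C2 and carbonyl oxygen O5. Two bonds form, O10-C2 and C4-O5. The one change sits on C6: an oxazol-2-yl group in one member, a 2-pyridyl group in the other. C6 takes part in neither new bond, but it stands right next to C3 and C4, in the chain between the two ends that close. In each ring the carbon attached to C6 sits next to a ring nitrogen, and in the oxazol-2-yl group that carbon also has the ring oxygen beside it.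

The forecaster reasoned that negative charge would gather on C6 as C4 came under attack. A group on C6 that withdraws electrons should lower the barrier by conjugating with that charge. Both rings were expected to do this. The forecaster judged that the oxazol-2-yl group would withdraw more strongly, with its attachment carbon between a nitrogen and an oxygen. Its five-membered ring should also leave more room for the incoming ketone. The forecaster expected both effects to point the same way and the oxazol-2-yl member to have the lower barrier, with the two groups differing only in degree.

The level is ωB97M-V/def2-TZVP//B3LYP-D3(BJ)/def2-SVP in the gas phase and the energies are given in electronic energy, unless something else is named; a barrier is counted from the separated molecules. The blind forecast that the oxazol-2-yl member would have the lower barrier holds: the barrier in electronic energy above the separated molecules at ωB97M-V/def2-TZVP//B3LYP-D3(BJ)/def2-SVP in the gas phase for the oxazol-2-yl member, 3.8 kcal/mol, is lower than that for the 2-pyridyl member, 6.9 kcal/mol. As for the size of the gap, the blind forecast of 1.5 kcal/mol for the gap by which the oxazol-2-yl member would lie below the other, both barriers taken in electronic energy above the separated molecules at ωB97M-V/def2-TZVP//B3LYP-D3(BJ)/def2-SVP in the gas phase, came out 1.6 kcal/mol too small, which counts as a hit. The barrier in electronic energy above the separated molecules at ωB97M-V/def2-TZVP//B3LYP-D3(BJ)/def2-SVP in the gas phase of the 2-pyridyl member lies 3.1 kcal/mol above that of the oxazol-2-yl member.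

Now to the saddle points of the two members, read bond by bond. For what follows, the charges are IAO charges and the bond orders are of Wiberg's kind, in the IAO basis, at B3LYP-D3(BJ)/def2-SVP. The two bonds to ask about are O10-C2 and C4-O5, the pair that closes the ring around the group on C6. Taking these bonds and the four atoms they join, the two members are about the same in the mean share of their change in bond order that the two forming bonds have made, the charge on O10, the charge on C4, the charge on C2, the charge on O5 and the synchronicity, all at the transition state. On where the saddle point sits along the path, the transition state is early in both members. Within the oxazol-2-yl member, at the transition state of the oxazol-2-yl member, C4-O5 is further along than O10-C2.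

The step ends in the products `CC1=C(c2ncco2)C(=O)OC2(CCC2)O1` and `CC1=C(c2ccccn2)C(=O)OC2(CCC2)O1`, and the reaction energy in electronic energy between the separate, relaxed molecules of the two sides at ωB97M-V/def2-TZVP//B3LYP-D3(BJ)/def2-SVP in the gas phase for the oxazol-2-yl member, -28.9 kcal/mol, and that for the 2-pyridyl member, -28.1 kcal/mol, are about the same. Beside all this stands the pair of barriers at the level of the geometries: the barrier in electronic energy above the separated molecules at B3LYP-D3(BJ)/def2-SVP in the gas phase for the oxazol-2-yl member, -0.7 kcal/mol, is lower than that for the 2-pyridyl member, 3.5 kcal/mol.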